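The ring to watch has five atoms at the saddle point, and you can pick them out of the reaction as drawn: `CC(=O)[CH:8]=[N+:3]=[N-:6].C/[CH:7]=[CH:1]/[N+](=O)[O-]>>CC(=O)[C@@H:8]1[N:3]=[N:6][C@H:7](C)[C@H:1]1[N+](=O)[O-]`. Which atoms are they? Three come from the diazo ketone, namely C8, N3 and N6, and two come from the nitroalkene, namely C7 and C1.

Take the diazo ketone on its own, `CC(=O)[CH:8]=[N+:3]=[N-:6]`. Its chain of three atoms runs from C8 through N3 to N6. C8 carries a hydrogen and the acetyl group, N3 bears the formal plus charge, and N6 bears the formal minus charge. Now look at the other partner, `C/[CH:7]=[CH:1]/[N+](=O)[O-]`. Its double bond joins C7, which carries the methyl group, to C1, which carries the nitro group, and these two groups are drawn trans across it.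

Which end meets which? The product as drawn tells you. C8 is bonded to C1, and N6 is bonded to C7. The carbon with the acetyl group is now joined to the carbon with the nitro group, and the terminal nitrogen is joined to the carbon with the methyl group. That makes two new bonds, C8-C1 and N6-C7, and no bond breaks. C8-N3 drops to a single bond, and C1-C7 drops to a single bond. N3-N6 is drawn as a double bond on both sides of the arrow, and the formal charges on N3 and N6 are gone.

What do you get? The product, `CC(=O)[C@@H:8]1[N:3]=[N:6][C@H:7](C)[C@H:1]1[N+](=O)[O-]`, has a five-membered ring that runs C8, N3, N6, C7, C1 and back to C8. Its acetyl and nitro groups stand on neighbouring ring carbons, and the methyl group stands on the carbon next to N6. C8, C7 and C1 are all drawn as stereocentres, each with one hydrogen.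

How high is the pass to that ring?

Each number in a solvent rests on single points at the gas-phase geometries, in electronic energy at B3LYP-D3(BJ)/def2-SVP, and is set against the gas phase; the barrier is counted from the complex of the two partners; up to 0.5 kcal/mol counts as about the same. The calculation gives this step a barrier of 22.3 kcal/mol in the gas phase. In the conductor-like model acetonitrile lowers the barrier by 0.9 kcal/mol and toluene lowers it by 0.5 kcal/mol: the second counts as about the same as in the gas phase. In SMD acetonitrile lowers the barrier by 1.6 kcal/mol and toluene lowers it by 0.7 kcal/mol. The two continuum models part most for acetonitrile: SMD gives a barrier 0.7 kcal/mol lower than the conductor-like model. Charges are IAO charges. The labelled atoms are C8, N3 and N6 of the diazo ketone and C7 and C1 of the nitroalkene: C8-C1 and N6-C7 form at them, and C8-N3 and C1-C7 each drop to a single bond. At the transition state the labelled atoms bear 0.25 e less charge, signs aside, than at the reactant end of the path. Take 100 steps computed alike whose labelled atoms bear over 0.10 e less charge, signs aside, at the transition state: acetonitrile in the conductor-like model lowers the barrier in 31 of them, leaves it about the same in 36 and raises it in 33; this step is among the 31 with the lower barrier; in SMD acetonitrile lowers this step's barrier.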